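Groups at the reacting atoms, read straight off the drawing `COC(=O)[C@@:11]12[N:7]=[N:10][C@@H:9]([N:1]=[N:3]1)[C:8](C)=[C:4]2CO>>COC(=O)[c:11]1[n:7][n:10][cH:9][c:8](C)[c:4]1CO.[N:1]#[N:3]`: the bridgehead C11 carries the methyl ester, the bridgehead C9 carries one hydrogen, C4 next to C11 carries a hydroxymethyl group, and C8 next to C9 carries a methyl group.

As drawn, from left to right, this step is a retro-Diels-Alder loss of dinitrogen from the bicyclic adduct of an azine and an alkyne.

Skeleton of the adduct: three two-atom bridges run between C11 and C9. One bridge is N7 and N10, joined by a double bond, with N7 on C11 and N10 on C9. The second is N3 and N1, also joined by a double bond, with N3 on C11 and N1 on C9. The third is C4 and C8, the carbon-carbon double bond, with C4 on C11 and C8 on C9. Any two bridges make a six-membered ring with the bridgeheads, and both bridgeheads are drawn with a stereo mark.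

Two bonds break and none forms: C11-N3 and N1-C9. The N3 and N1 pair leaves as dinitrogen, and N3-N1 rises to a triple bond. The other product is one six-membered ring of C11, N7, N10, C9, C8 and C4, with all six ring bonds drawn alike. C11-N7, C11-C4, C9-N10 and C9-C8, drawn single in the adduct, gain double-bond character. N10-N7 and C4-C8, drawn double there, drop to ring bonds of the new ring. C11 now bears the ester and two ring neighbours, C9 bears its hydrogen and two ring neighbours, and neither has a stereo mark.

Both barriers count from the reactant at its lowest located minimum, at B3LYP-D3(BJ)/def2-SVP, with geometries and harmonic frequencies of that level, as an ideal gas at 298.15 K and 1 atm; in this class one molecule passes through the saddle point. Zero-point energy, thermal enthalpy and entropy all change on the way up; the first two changes, and minus the temperature times the third, make the electronic barrier a free energy of activation. This step's correction, -0.7 kcal/mol, is the barrier in free energy, 0.4 kcal/mol, less the electronic barrier, 1.1 kcal/mol. 53 of this class's steps give a median correction of -0.8 kcal/mol; their middle four fifths span -1.0 kcal/mol to -0.7 kcal/mol; the step told here lies at the upper end of that range. The class's lesson for a further step: electronic barrier less 0.8 kcal/mol for the barrier in free energy; a margin of 0.2 kcal/mol covered at least four in five counted steps. 1.1 kcal/mol less 0.8 kcal/mol leaves 0.3 kcal/mol; computed: 0.4 kcal/mol; the gap, 0.1 kcal/mol, lies inside the margin.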